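`c1ccc(C[C@H:2]2[CH:9]=[CH:5][CH2:6]2)cc1>>c1ccc(C/[CH:2]=[CH:9]/[CH:5]=[CH2:6])cc1`

`N#Cc1ccc([C@@H:2]2[CH:9]=[CH:5][CH2:6]2)cc1>>N#Cc1ccc(/[CH:2]=[CH:9]/[CH:5]=[CH2:6])cc1`

The pair shown is made of two reactions of a single class: from left to right as drawn, an electrocyclic ring opening of a cyclobutene each time.

In the benzyl member and the 4-cyanophenyl member alike, the bonds that change lie among the same four labelled carbons, C2, C9, C5 and C6, and one molecule on the left-hand side gives one molecule on the right-hand side. Each left-hand side holds a four-membered carbon ring with one double bond. In that ring C2 is joined to C9 and to C6, C9 is doubly bonded to C5, and C5 is joined to C6. C2-C6 breaks, so the right-hand side has no four-membered ring. C2-C9 rises to a double bond, C5-C6 rises to a double bond, and C9-C5 drops to a single bond. Each right-hand side is thus an open chain of these four carbons, ending in C6 as a methylene end, with the double bond C2-C9 drawn trans. The one group that differs stands on C2, an atom whose bonds change, on both sides of each reaction. In the benzyl member it is joined to C2 through its methylene carbon. In the 4-cyanophenyl member it is joined to C2 through a ring carbon, with the cyano group para to that position.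

Right-hand side less left-hand side, taken between the reactant and the product, each at its lowest located minimum: that is either member's reaction energy; what is compared throughout is the electronic reaction energy at B3LYP-D3(BJ)/def2-SVP; the structures of reactants and products were optimised once, in the gas phase, and both media use them; which member has the lower, that is the more negative, reaction energy is said only for differences above 1.0 kcal/mol.

The benzyl member has a reaction energy of -12.9 kcal/mol in the gas phase, the 4-cyanophenyl member one of -16.9 kcal/mol, so that the 4-cyanophenyl member lies 4.0 kcal/mol lower.

The reaction energies in a conductor-like polarizable continuum model of toluene are -13.4 kcal/mol (the benzyl member) and -17.5 kcal/mol (the 4-cyanophenyl member); the difference comes to 4.1 kcal/mol, and the lower value belongs to the 4-cyanophenyl member.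

On paper, the 4-cyanophenyl member's reaction forwards and the benzyl member's backwards add up to an exchange, whose energy is the 4-cyanophenyl member's reaction energy less the benzyl member's.

On going from the gas phase to the conductor-like model of toluene the reaction energy of the benzyl member shifts by -0.5 kcal/mol, the one of the 4-cyanophenyl member by -0.6 kcal/mol; the difference between the two changes by 0.1 kcal/mol, from -4.0 kcal/mol to -4.1 kcal/mol.

For 177 pairs from 120 reactions of the class, signs aside, the median is 0.4 kcal/mol for a reaction energy's shift and 0.2 kcal/mol for a difference's change, and 0.4 kcal/mol bounds the change in eight pairs out of ten; a lower member is named in the gas phase in 114 pairs; in the conductor-like model of toluene that member stays lower in 108, gives way in none, and the call is too close in 6; that count includes this pair.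

For a pair of the class that was not counted, no correction is applied: the difference in the gas phase is taken over in the conductor-like model of toluene, and eight times out of ten that misses by 0.4 kcal/mol or less; the ranking is kept in 108 of 114 ranked pairs; single reaction energies are shifted at least twice as much, 0.4 kcal/mol against 0.2 kcal/mol in the median; the counts compare one setting with the other and give no verdict on the continuum model.

The rule, applied to this pair, misses by 0.1 kcal/mol, within the 0.4 kcal/mol allowed; the 4-cyanophenyl member stays the lower member, in the gas phase and in the conductor-like model of toluene.

How often such an estimate holds was counted on some computed cases of the class; for further cases it may hold less often.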